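`COC(=O)OC/[C:3]([CH2:5]OC(=O)OC)=[O+:7]/[O-:4]`

The bond to make is H5-O4 and the bond to break is H5-C5, in the reaction as drawn: `COC(=O)OC/[C:3]([CH2:5]OC(=O)OC)=[O+:7]/[O-:4]>>COC(=O)OC/[C:3](=[CH:5]/OC(=O)OC)[O:7][OH:4]`.

The step drawn here, read from left to right, is a 1,4-shift of a hydrogen from the syn alkyl group of a carbonyl oxide to its end oxygen.

The molecule on the left is a carbonyl oxide. C3 is double-bonded to O7, and O7 is single-bonded to the end oxygen, O4. O7 carries a positive formal charge and O4 a negative one. C3 has two carbon neighbours, C5 and an unlabelled carbon. Each of these two is a methylene carbon, and each bears the oxygen of a methyl carbonate group, in which that oxygen is joined to a carbonyl carbon that also carries a methoxy oxygen. H5 is one of the two hydrogens on C5. The molecule on the right is a hydroperoxide on a carbon-carbon double bond. H5 passes from C5 to O4. C5-C3 rises to a double bond, and C3-O7 drops to a single bond. On this side neither oxygen carries a formal charge, and the chain runs from C3 through O7 and O4 to H5. C5 is now a vinylic carbon with a single hydrogen and its carbonate oxygen. C3, at the other end of the double bond, bears O7 and the unlabelled methylene carbon.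

The structures are the gas-phase ones throughout, and a solvent model is laid on them in single-point calculations; a barrier is counted from the reactant at its lowest located minimum; all barriers rest on electronic energies from B3LYP-D3(BJ)/def2-SVP. This step has a barrier of 25.7 kcal/mol in the gas phase and one of 26.7 kcal/mol in a conductor-like polarizable continuum model of toluene: a change of +1.0 kcal/mol. With 62 steps of this class counted, the same change of medium shifts the barrier by +1.0 kcal/mol in the median, and by +0.5 kcal/mol to +1.6 kcal/mol in eight of ten; this step is one of the counted; it lies within that span. For a further step that belongs to this class, add 1.0 kcal/mol to its barrier in the gas phase to estimate the one in the conductor-like model of toluene; the margin that goes with the estimate is 0.6 kcal/mol, the span's greatest distance from the median; what the margin covers is the shift's spread among the counted steps, not a model's error; the margin of this class is larger than half of its median shift (0.6 kcal/mol against 1.0 kcal/mol): in eight of ten counted steps the barrier shifts the same way, by +0.5 kcal/mol at one end and +1.6 kcal/mol at the other. For the step at hand, 25.7 kcal/mol plus 1.0 kcal/mol gives 26.7 kcal/mol, the very value computed in the conductor-like model of toluene, to the tenth; the barrier in the gas phase, left as it is, lies 1.0 kcal/mol from the value computed in the conductor-like model of toluene.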